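`c1ccc([C:2]#[N+:8][CH2-:7])cc1.Brc1ccc([C:5]#[CH:4])cc1>>Brc1ccc([C:5]2=[CH:4][C:2](c3ccccc3)=[N:8][CH2:7]2)cc1`

`[CH:2]#[N+:8][CH2-:7].Brc1ccc([C:5]#[CH:4])cc1>>Brc1ccc([C:5]2=[CH:4][CH:2]=[N:8][CH2:7]2)cc1`

Taken from left to right as drawn, each of the two reactions is a 1,3-dipolar cycloaddition of a nitrile ylide to an alkyne.

Same in the phenyl member and the hydrogen member: the alkyne on the left-hand side, a terminal one, with hydrogen on C4 and, on C5, a benzene ring that carries bromine para to the alkyne. Its partner on the left-hand side is the nitrile ylide, a chain of C2, N8 and C7, with C2 triple-bonded to N8, a positive formal charge on N8 and a negative one on the methylene end, C7. The right-hand side of each reaction is a single molecule with a five-membered ring that holds one nitrogen. Ring atoms in sequence: C5, C4, C2, N8, C7, then back to C5. Two bonds stand on the right-hand side that the left-hand side lacks: C2-C4 and C7-C5. No bond is gone outright as drawn. C4-C5 drops to a double bond, the ylide's carbon-nitrogen triple bond is drawn double on the right, and the formal charges are gone.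

The one group that differs stands on C2: a phenyl ring in the phenyl member, a plain hydrogen in the hydrogen member. On both sides it sits directly on an atom whose bonds change. On the left, C2 holds it beside the triple bond to N8; on the right, C2 is a ring carbon joined to C4 and double-bonded to N8.

A difference of 1.0 kcal/mol or less is too close to call; above that, the lower reaction energy is the more negative or less positive one; both reaction energies are defined alike: the difference between the separate, relaxed molecules of the two sides, with the left-hand side subtracted; the same structures, those optimised in the gas phase, are used in both media; the level B3LYP-D3(BJ)/def2-SVP and electronic energy are common to the four reaction energies.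

In the gas phase, -94.5 kcal/mol is computed as the reaction energy of the phenyl member, -93.6 kcal/mol as that of the hydrogen member: a difference of 0.9 kcal/mol, too close to call.

The phenyl member has a reaction energy of -94.4 kcal/mol in a conductor-like polarizable continuum model of acetonitrile, the hydrogen member one of -93.2 kcal/mol; the phenyl member's reaction energy is the lower of the two, by 1.2 kcal/mol.

The hydrogen member's reaction energy less the phenyl member's equals the energy of an exchange on paper, in which the hydrogen member's reaction runs forwards and the phenyl member's backwards.

As the medium changes, the phenyl member's reaction energy shifts by +0.1 kcal/mol, the hydrogen member's by +0.4 kcal/mol; the difference was +0.9 kcal/mol and becomes +1.2 kcal/mol: a change of 0.3 kcal/mol.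

In this class, where 330 pairs of 305 reactions are counted, a reaction energy shifts by 1.0 kcal/mol in the median, a difference by 0.3 kcal/mol (sizes only); eight in ten differences change by 0.6 kcal/mol at most; a lower member is named in the gas phase in 193 pairs; in the conductor-like model of acetonitrile that member stays lower in 177, gives way in none, and the call is too close in 16; this pair was itself counted for the class.

If a pair is a new one of this class, take the difference in the conductor-like model of acetonitrile to be its value in the gas phase: within 0.6 kcal/mol of that value eight times out of ten; the ranking is kept in 177 of 193 ranked pairs; a difference changes by 0.3 kcal/mol in the median, a reaction energy on its own shifts by 1.0 kcal/mol: at least twice as much; the counts compare one setting with the other and give no verdict on the continuum model.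

In this pair the difference changes by 0.3 kcal/mol, within the rule's 0.6 kcal/mol; the call is too close in the gas phase; in the conductor-like model of acetonitrile the lower reaction energy belongs to the phenyl member.

How often such an estimate holds was counted on some computed cases of the class; for further cases it may hold less often.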